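What does the barrier of this step come to in two kinds of calculation, and what do I allow for on a next step of its class?

Start with what is drawn, `CC(C)[CH:9](N)[C:3](N)=O.[OH2:5]>>N[C:3](=O)[OH:5].CC(C)[CH2:9]N`: C3 is a carbonyl carbon bearing an amino group, and next to it C9 bears an amino group, an isopropyl group and one hydrogen.

This step is classed by the bonds that change in it: a carbon-hydrogen bond forms, a carbon-oxygen bond forms, a carbon-carbon bond breaks and a hydrogen-oxygen bond breaks; the other members are steps that start from two molecules, taken from a public data set and computed anew, that share this pattern. The class takes in which changing bonds share an atom and leaves out all else in a structure; in size the members go up to 10 non-hydrogen atoms.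

The amide `CC(C)[CH:9](N)[C:3](N)=O` meets water `[OH2:5]`, in which O5 bears H5 and a second hydrogen. C9-C3 is the single bond joining the carbonyl carbon to the carbon with the isopropyl group, and it breaks. H5-O5 breaks in the same step. The two atoms of water that react are then taken up by the two carbons of the broken bond: C3-O5 forms at the carbonyl carbon, and C9-H5 forms at its former neighbour. The reacting atoms C9, C3, O5 and H5 form a ring of four atoms at the saddle point. Two molecules leave the step: `N[C:3](=O)[OH:5]`, where C3 now bears a hydroxyl group on O5, and `CC(C)[CH2:9]N`, where C9 now bears two hydrogens and is a methylene carbon.

On geometries from B3LYP-D3(BJ)/def2-SVP throughout: electronic energies in the gas phase, with barriers from the separated molecules. Between B3LYP/def2-SVP and B3LYP-D3(BJ)/def2-SVP this step's barrier moves by -3.0 kcal/mol: from 73.0 kcal/mol to 70.0 kcal/mol. Over 69 steps of the class, computed alike, that change has a median of -4.2 kcal/mol; its middle eight tenths run from -5.2 kcal/mol to -3.4 kcal/mol: this step lies over the upper end of that span. Take the barrier at B3LYP/def2-SVP of a next step computed alike and add the median of its class; the barrier at B3LYP-D3(BJ)/def2-SVP should lie within 1.0 kcal/mol of that: eight of ten or more of the counted steps lay inside. If nothing is added, this step's barrier at B3LYP/def2-SVP is 3.0 kcal/mol off the one at B3LYP-D3(BJ)/def2-SVP; adding the median gives 68.8 kcal/mol and leaves 1.2 kcal/mol: outside the allowance. This step belongs to the 69 steps counted. With the geometries unchanged, a better level, ωB97M-V/def2-TZVP, gives this step a barrier of 80.1 kcal/mol.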